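`CC(=O)/[CH:9]=[N+:7](/C)[O-:3].C[C:4]([N+](=O)[O-])=[CH2:1]`

At the saddle point of this step, the bonds change in a ring of five reacting atoms: C9, N7 and O3 of one molecule, and C4 and C1 of the other. The reaction as drawn is `CC(=O)/[CH:9]=[N+:7](/C)[O-:3].C[C:4]([N+](=O)[O-])=[CH2:1]>>CC(=O)[C@@H:9]1[N:7](C)[O:3][CH2:1][C@:4]1(C)[N+](=O)[O-]`. As drawn, from left to right, this step is a 1,3-dipolar cycloaddition of a nitrone to an alkene. In the nitrone, C9 carries a hydrogen atom and an acetyl group and is double-bonded to N7. N7 carries a methyl group and a formal positive charge, and O3, bonded to N7, carries a formal negative charge. In the alkene, the methylene end C1 is double-bonded to C4, which carries a methyl group and a nitro group. Two bonds form: C9-C4 and O3-C1. C9-N7 drops to a single bond, and C4-C1 drops to a single bond. The transition state is exo, and the carbonyl group on C9 is s-trans. The product contains a new ring closed by the two new bonds. N7 and O3 now bear no formal charge, C1 is a ring methylene group bonded to O3, and C9 and C4 are stereocentres. B3LYP-D3(BJ)/def2-SVP, gas phase, for energies, geometries and harmonic frequencies alike; in this class two molecules meet at the saddle point, and both barriers count from the separated molecules. Zero-point energy is what a molecule's vibrations keep at absolute zero; a barrier takes in its change from starting point to saddle point. In electronic energy the barrier is 8.9 kcal/mol, with zero-point energy 10.1 kcal/mol: this step's correction comes to +1.2 kcal/mol. Four in five of 319 counted steps of the class show a correction from +1.2 kcal/mol to +1.9 kcal/mol, median +1.6 kcal/mol; this step's correction lies at the lower end of that range. An estimate for a further step of the class: its electronic barrier and 1.6 kcal/mol on top, give or take 0.4 kcal/mol; at least four counted steps in five bear that out. Tried on this step: 8.9 kcal/mol and 1.6 kcal/mol add up to 10.5 kcal/mol; the calculation gives 10.1 kcal/mol: 0.4 kcal/mol off, inside the margin.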